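What the forecaster could see in this case was limited to the drawn structures, the list of bonds that change, the level of theory, the medium and the question asked. It saw no computed number, and so it had no access to how high the barrier stands or how far each bond has come at the transition state.

The reaction as drawn is `C[NH:3][CH:5](C)[CH:8](N)[N:6]=[CH2:9]>>C/[N:3]=[CH:5]\C.N/[CH:8]=[N:6]\[CH3:9]`. The reactant `[CH2:9]=[N:6][CH:8](N)[CH:5](C)[NH:3]C` is an open chain. N3 carries H3 and a methyl group and is bonded to C5; C5 carries a methyl group and is bonded to C8; C8 carries an amino group and is bonded to N6; and N6 is double-bonded to the methylene end C9. The two products are `C/[CH:5]=[N:3]\C`, which holds N3 and C5, and `[CH3:9]/[N:6]=[CH:8]\N`, which holds C8, N6 and C9. As drawn, H3 moves from N3 to C9: C9-H3 forms, while H3-N3 and C8-C5 break. C5-N3 and C8-N6 each rise to a double bond, and C9-N6 drops to a single bond. The reacting atoms N3, H3, C9, N6, C8 and C5 form a ring of six atoms at the transition state.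

The forecaster judged that a ring of this size would suit a transfer of this kind. It expected the amino group on C8 to stabilize the emerging fragment, which should lower the energy of the transition state. The forecaster assumed that the methyl groups on N3 and C5 would add electron donation to the other fragment. It reasoned that a hydrogen on nitrogen should pass over more easily than one on carbon. The forecaster argued that cleaving a carbon-carbon single bond in a concerted fashion would stay demanding even with this help. The forecaster concluded from this weighing on a single figure for the barrier. The forecaster pictured C8-C5 as stretched but not yet cleaved at the transition state. The new C9-H3 bond should be partly formed at that point. The forecaster reasoned that bond breaking and bond making should be about equally advanced and that the step should be only mildly endothermic. The forecaster concluded that the transition state should be central.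

The energies come first: the level is ωB97M-V/def2-TZVP//B3LYP-D3(BJ)/def2-SVP in the gas phase and the energies are given in electronic energy, unless something else is named; a barrier is counted from the minimum at the reactant end of the path. The calculation arrives at a 45.4 kcal/mol barrier in electronic energy above the minimum at the reactant end of the path at ωB97M-V/def2-TZVP//B3LYP-D3(BJ)/def2-SVP in the gas phase. The blind forecast of 38.0 kcal/mol for the barrier in electronic energy above the minimum at the reactant end of the path at ωB97M-V/def2-TZVP//B3LYP-D3(BJ)/def2-SVP in the gas phase lies 7.4 kcal/mol under the calculated value. The balance of the whole step is a reaction energy of 3.8 kcal/mol in electronic energy between the minima at the two ends of the path at ωB97M-V/def2-TZVP//B3LYP-D3(BJ)/def2-SVP in the gas phase.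

Turning to the geometry, the carbon-carbon bond between the two fragments goes from a C8-C5 distance of 1.56 Å at the reactant end of the path to a C8-C5 distance of 2.47 Å at the transition state. The forecast of 2.10 Å for C8-C5 is 0.37 Å shorter than the calculated value. The new carbon-hydrogen bond has a C9-H3 distance of 1.11 Å at the product end of the path as its reference and a C9-H3 distance of 1.60 Å at the transition state as the value in question. The forecast of 1.40 Å for C9-H3 is 0.20 Å shorter than the calculated value. On the nitrogen side, the optimised structures have an H3-N3 distance of 1.02 Å at the reactant end of the path and an H3-N3 distance of 1.15 Å at the transition state.

The next measure needs a definition: the charges are IAO charges and the bond orders are of Wiberg's kind, in the IAO basis, at B3LYP-D3(BJ)/def2-SVP. The transition state shows a bond order of 0.22 for C8-C5 at the transition state, beside a bond order of 0.27 for C9-H3 and a bond order of 0.62 for H3-N3. The three carbon-nitrogen bonds of the ring appear with a bond order of 1.48 for C5-N3, a bond order of 1.54 for C8-N6 and a bond order of 1.34 for C9-N6.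

The charges come in pairs. The atom giving up the hydrogen has N3 with a charge of -0.40 e at the reactant end of the path and N3 with a charge of -0.25 e at the transition state. At the receiving end stand C9 with a charge of -0.12 e at the reactant end of the path and C9 with a charge of -0.33 e at the transition state. The migrating atom itself has H3 with a charge of 0.23 e at the reactant end of the path and H3 with a charge of 0.22 e at the transition state.

How far has each bond come? C8-C5 stands at 77% of its change in bond order, while C9-H3 stands at 29% of its change in bond order. For these two bonds, breaking runs ahead of making, against the forecaster's guess that they would be about equally advanced. In the same measure, H3-N3 stands at 32% of its change in bond order, and H3-N3 and C9-H3 are about equally far along at the transition state. Along the path C8-C5 changes before H3-N3, and along the path C9-H3 lags behind C8-C5. In the calculation, the path runs in one stage. The three forming and breaking bonds have made 46% of their change in bond order on average at the transition state. The blind forecast that the transition state would be central holds: this is a central transition state.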